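Take the reaction as drawn, `CCC[C:6]#[N+:9][S-:2].CNC(=O)[CH:3]=[CH2:4]>>CCC[C:6]1=[N:9][S:2][C@@H:3](C(=O)NC)[CH2:4]1`, and start with the bonds that have to be made: C6-C4 and S2-C3. And the bonds that have to be broken? None goes outright, but two bonds lose order: C6-N9 is a triple bond on the left and a double bond on the right, and C4-C3 drops to a single bond.

What are you looking at on the left? One partner is a nitrile sulfide: a propyl chain on C6, a triple bond from C6 to N9, and S2 at the end of the chain. As drawn, N9 carries a plus charge and S2 a minus charge. The other partner is an alkene with a methylamide group: C3 bears that group, and C4 is the methylene end.

Which end goes to which? You can read that off the product. S2 is joined to C3, the carbon with the methylamide group, and C6 is joined to C4, the methylene end. Now walk round the new ring: C6, N9, S2, C3, C4, and back to C6. That makes a five-membered ring in the product as drawn. The product carries neither of the two formal charges, and C3 is a stereocentre as drawn, with its methylamide group outside the ring.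

What stays out of all this? The propyl chain and the methylamide group appear on both sides with the same connections, each hanging from its ring carbon in the product. The two new bonds and the two changes of order all belong to one reaction step, with one saddle point between the partners and the product. How high is that saddle point?

No structure was relaxed in a solvent: each number there rests on single points at the gas-phase geometries and is set against the gas phase; energies are electronic, at B3LYP-D3(BJ)/def2-SVP, the barrier counted from the complex of the two partners; 0.5 kcal/mol or less counts as about the same. For the step as drawn, the calculation finds a barrier of 14.4 kcal/mol in the gas phase. Acetonitrile lowers the barrier by 1.4 kcal/mol in the conductor-like model and lowers it by 1.5 kcal/mol in SMD. Toluene lowers the barrier by 0.6 kcal/mol in the conductor-like model and lowers it by 0.3 kcal/mol in SMD: the second counts as about the same as in the gas phase. In the conductor-like model the barrier comes out 0.8 kcal/mol lower in acetonitrile than in toluene. Charges are IAO charges. As drawn, the labelled atoms are C6, N9 and S2 of the nitrile sulfide and C3 and C4 of the alkene; at them C6-C4 and S2-C3 form, C6-N9 goes from a triple to a double bond and C4-C3 drops to a single bond. The labelled atoms bear about as much charge, whatever its sign, at the transition state as at the reactant end of the path. In every 100 steps computed alike whose labelled atoms bear about as much charge, signs aside, at the transition state, acetonitrile in the conductor-like model lowers the barrier in 54, raises it in 13 and leaves it about the same in 33: this step belongs to the 54 with the lower barrier; in SMD acetonitrile lowers this step's barrier.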